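How does the step `COC(=O)[C@@]1(OC(C)=O)C[C@H:5]2[CH:8]=[N:3][C@@H:4]1[N:1]=[N:7]2>>COC(=O)[C@@]1(OC(C)=O)C[CH:5]=[CH:8][N:3]=[CH:4]1.[N:7]#[N:1]` run, where does its transition state lie, and how high is its barrier?

C4 is bonded to N1, to N3 and to the quaternary ring carbon that bears the ester group and the acetate group. C5 is bonded to N7, to C8 and to a methylene carbon, and that methylene carbon joins the same quaternary carbon. Two further bridges span C4 and C5: one runs through N1 and N7, which share a double bond, and the other through N3 and C8, which also share a double bond. The drawn structures show that C5-N7 and N1-C4 break, so two bonds are lost and dinitrogen leaves. N7-N1 rises to a triple bond, C5-C8 rises to a double bond, C4-N3 rises to a double bond and N3-C8 drops to a single bond. What stays behind is a six-membered ring holding C5, C8, N3, C4, the methylene carbon and the quaternary carbon. As drawn, from left to right, this step is a retro-Diels-Alder loss of dinitrogen from the bicyclic adduct of an azine and an alkene.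

The forecaster reasoned that the triple bond of dinitrogen would make the loss strongly exothermic, so the transition state should stand early. The forecaster reasoned that the lone pair on N3 could feed into C4 as N1-C4 lengthened. It judged that C5 would have no such help, so N1-C4 should stretch ahead of C5-N7. Both bonds should move through one transition state, so the forecaster concluded that the path would run in a single stage with no intermediate. The forecaster reasoned from the six-membered azo ring and the diene it would leave behind when it fixed a height for the barrier.

In what follows, energies are given in electronic energy at B3LYP-D3(BJ)/def2-SVP in the gas phase, unless something else is named, and a barrier is counted from the minimum at the reactant end of the path, and bond orders are Wiberg bond orders in the IAO basis and charges are IAO charges. The two bonds to look at are C5-N7 and N1-C4. 1% into the stretch of the path in which the bonds change, the electronic energy at B3LYP-D3(BJ)/def2-SVP in the gas phase stands at 1.2 kcal/mol above the minimum at the reactant end of the path; C5-N7 is 1.58 Å long (bond order 0.87), N1-C4 is 1.57 Å long (0.87).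

Where does the transition state lie? The transition state comes at 26% of the stretch of the path in which the bonds change. The blind forecast that the transition state would be early holds: judged by how far the bond changes have come at the transition state, 38% on average (under 40% early, over 60% late), the transition state is early; the per cent of the stretch says where it lies on the way, which is another measure.

Do C5-N7 and N1-C4 change together or one after the other? C5-N7 is half changed at 33% of the stretch of the path in which the bonds change, and N1-C4 is half changed at 35% of that stretch. At the transition state, C5-N7 and N1-C4 are about equally far along. On the sequence, the blind forecast that N1-C4 would change before C5-N7 along the path stays open: the calculation does not settle it. As for the shape of the path, the forecast that the path would run in one stage holds: the path has a single stage.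

How high is the barrier? The calculation gives a 10.4 kcal/mol barrier in electronic energy above the minimum at the reactant end of the path at ωB97M-V/def2-TZVP//B3LYP-D3(BJ)/def2-SVP in the gas phase, and the path itself has a 6.9 kcal/mol barrier in electronic energy above the minimum at the reactant end of the path at B3LYP-D3(BJ)/def2-SVP in the gas phase. The blind forecast of 28.0 kcal/mol for the barrier in electronic energy above the minimum at the reactant end of the path at B3LYP-D3(BJ)/def2-SVP in the gas phase came out 21.1 kcal/mol too high.

Next, look again at C5-N7 and N1-C4. 51% into the stretch of the path in which the bonds change, the electronic energy at B3LYP-D3(BJ)/def2-SVP in the gas phase stands at 1.5 kcal/mol below the minimum at the reactant end of the path; C5-N7 is 2.11 Å long (bond order 0.25), N1-C4 is 2.04 Å long (0.27). At 51% of that stretch the path is not yet at its end: the energy there lies 30.8 kcal/mol above the minimum at the product end of the path. The step comes with a -32.3 kcal/mol reaction energy in electronic energy between the minima at the two ends of the path at B3LYP-D3(BJ)/def2-SVP in the gas phase.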